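Which bonds does the step `CC(C)[C:3]1=[CH:5][CH2:2][C:7](=O)[O:1][C@H:6]1C>>CC(C)/[C:3]([CH:5]=[CH2:2])=[CH:6]\C.O=[C:7]=[O:1]` break and make, and how does this step stand within its class?

As drawn, C3 carries an isopropyl group, C6 carries a methyl group and one hydrogen and is a stereocentre, C5 carries one hydrogen, C2 is a methylene group, and C7 is a carbonyl carbon with an oxygen outside the ring. As drawn, from left to right, this step is a retro-hetero-Diels-Alder loss of carbon dioxide from a 3,6-dihydro-2-pyranone to a diene.

The reactant `CC(C)[C:3]1=[CH:5][CH2:2][C:7](=O)[O:1][C@H:6]1C` is a cyclic ester with six ring atoms and one carbon-carbon double bond. C3 is double-bonded to C5, C5 is bonded to C2, C2 to C7, C7 to O1, O1 to C6, and C6 to C3. The product side holds two separate molecules: the open-chain diene `[CH2:2]=[CH:5]/[C:3](=[CH:6]/C)C(C)C` and carbon dioxide `O=[C:7]=[O:1]`. Two bonds break, C2-C7 and C6-O1, and the ring is gone. C2-C5 rises to a double bond, and C3-C6 rises to a double bond. C5-C3 drops to a single bond, which joins the two double bonds of the diene. O1-C7 rises to a double bond, and C7, O1 and the carbonyl oxygen make up the carbon dioxide. The diene has C2 as a methylene end and C6, with its methyl group, as the other end, and C6 is no stereocentre there.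

The geometries come from B3LYP-D3(BJ)/def2-SVP and stay the same at both levels; electronic energies in the gas phase are used throughout; each reaction energy is taken between the separate, relaxed molecules of the two sides. The reaction energy of this step is 2.7 kcal/mol at B3LYP/def2-SVP, 7.3 kcal/mol at B3LYP-D3(BJ)/def2-SVP: a shift of +4.6 kcal/mol. Within the class, over 492 counted steps, the median shift is +4.3 kcal/mol and eight of ten fall between +3.6 kcal/mol and +5.9 kcal/mol; this step is among those counted and lies inside that span. As to a further step of the class, the estimate of the reaction energy at B3LYP-D3(BJ)/def2-SVP is the value at B3LYP/def2-SVP plus 4.3 kcal/mol, allowing 1.6 kcal/mol, that span's farthest reach from its median; the margin is on the shift between the two levels alone, not on how accurate either level is. Worked on this step, 2.7 kcal/mol plus 4.3 kcal/mol makes 7.0 kcal/mol, against 7.3 kcal/mol at B3LYP-D3(BJ)/def2-SVP; the difference, 0.3 kcal/mol, is inside the margin.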